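`Fc1cccc([N:4]=[N+:9]=[N-:2])c1.CC(=O)O[CH:5]=[CH2:7]`

At the saddle point the reacting atoms form a ring of five: N4, N9, N2, C7 and C5. That is where I start. The step as drawn is `Fc1cccc([N:4]=[N+:9]=[N-:2])c1.CC(=O)O[CH:5]=[CH2:7]>>CC(=O)O[C@H:5]1[N:4](c2cccc(F)c2)[N:9]=[N:2][CH2:7]1`. The step drawn here, read from left to right, is a 1,3-dipolar cycloaddition of an azide to an alkene.

I read the left side. In the azide, N4 carries the aryl ring with its fluorine, N9 is the central nitrogen with the plus charge, and N2 is the end nitrogen with the minus charge. In the alkene, C5 carries the ester oxygen and C7 is the methylene end. Now the right side. N4 is bonded to C5. N2 is bonded to C7. Two bonds form, then: N4-C5 and N2-C7. C5-C7 drops to a single bond. N4-N9 drops to a single bond. The formal charges of the azide are gone in the product.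

Now I fix the geometry. The saddle point and the minima on both sides were optimised at B3LYP-D3(BJ)/def2-SVP. Every other level is a single point on those geometries. That leaves me three questions. What does each other level do to the barrier? How high is the barrier at each level? And what is the reaction energy at each level? Unless something else is named, an energy here is an electronic energy at B3LYP-D3(BJ)/def2-SVP in the gas phase and a barrier is counted from the separated molecules.

I take the shifts ahead of the barriers themselves. The dispersion term comes first. At B3LYP-D3(BJ)/def2-SVP, in electronic energy, the D3(BJ) dispersion term lowers the barrier, counted from the separated molecules, by 10.0 kcal/mol. Next come two levels that share a name up to the basis set. In electronic energy in the gas phase, the change from B3LYP-D3(BJ)/def2-SVP to M06-2X/6-31G(d)//B3LYP-D3(BJ)/def2-SVP raises the barrier, counted from the separated molecules, by 3.1 kcal/mol. Now the second of that pair. In electronic energy in the gas phase, the change from B3LYP-D3(BJ)/def2-SVP to M06-2X/def2-TZVP//B3LYP-D3(BJ)/def2-SVP raises the barrier, counted from the separated molecules, by 8.9 kcal/mol. Two names remain on my list. In electronic energy in the gas phase, the change from B3LYP-D3(BJ)/def2-SVP to PBE0-D3(BJ)/def2-TZVP//B3LYP-D3(BJ)/def2-SVP raises the barrier, counted from the separated molecules, by 3.5 kcal/mol. I close the shifts with the last name. In electronic energy in the gas phase, the change from B3LYP-D3(BJ)/def2-SVP to ωB97X-D/def2-SVP//B3LYP-D3(BJ)/def2-SVP raises the barrier, counted from the separated molecules, by 4.3 kcal/mol.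

Now I want the barriers themselves, in the same order, with the geometry's own level at the head. With the saddle point and the minima on both sides kept as optimised at B3LYP-D3(BJ)/def2-SVP, the barrier in electronic energy above the separated molecules in the gas phase comes to 10.6 kcal/mol at B3LYP-D3(BJ)/def2-SVP, 20.6 kcal/mol at B3LYP/def2-SVP, 13.7 kcal/mol at M06-2X/6-31G(d), 19.5 kcal/mol at M06-2X/def2-TZVP, 14.1 kcal/mol at PBE0-D3(BJ)/def2-TZVP and 14.9 kcal/mol at ωB97X-D/def2-SVP.

The third question remains, and I keep the same order of levels. The geometry's own level gives a -31.5 kcal/mol reaction energy between the separate, relaxed molecules of the two sides, in electronic energy at B3LYP-D3(BJ)/def2-SVP in the gas phase. With the dispersion term taken away, the calculation has a -24.3 kcal/mol reaction energy between the separate, relaxed molecules of the two sides, in electronic energy at B3LYP/def2-SVP//B3LYP-D3(BJ)/def2-SVP in the gas phase. The pair that shares a name up to the basis set has a -38.5 kcal/mol reaction energy between the separate, relaxed molecules of the two sides, in electronic energy at M06-2X/6-31G(d)//B3LYP-D3(BJ)/def2-SVP in the gas phase and a -31.0 kcal/mol reaction energy between the separate, relaxed molecules of the two sides, in electronic energy at M06-2X/def2-TZVP//B3LYP-D3(BJ)/def2-SVP in the gas phase. The remaining two levels give a -34.4 kcal/mol reaction energy between the separate, relaxed molecules of the two sides, in electronic energy at PBE0-D3(BJ)/def2-TZVP//B3LYP-D3(BJ)/def2-SVP in the gas phase and a -38.4 kcal/mol reaction energy between the separate, relaxed molecules of the two sides, in electronic energy at ωB97X-D/def2-SVP//B3LYP-D3(BJ)/def2-SVP in the gas phase.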